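The diene `C1[CH:7]=[CH:1][CH:3]=[CH:8]1` is a five-membered ring closed by a methylene carbon. One of its double bonds joins C7 and C1, and the other joins C3 and C8. Its two ends, C7 and C8, both stand next to the methylene carbon and carry only hydrogen. The second molecule, `CC/[CH:6]=[CH:5]/C=O`, is an open chain whose carbon-carbon double bond joins C6 and C5. C6 bears an ethyl group, C5 bears the aldehyde group, and the two groups are drawn trans across that double bond. When the molecules combine, C7-C6 forms and C8-C5 forms. C1-C3 rises to a double bond, while C7-C1, C3-C8 and C6-C5 each drop to a single bond.

Both paths make these same bonds, and at each transition state the reacting atoms form a ring of six atoms, with the aldehyde carbonyl group s-cis to the C6-C5 double bond. The paths go by two names: the endo path runs as `C1[CH:7]=[CH:1][CH:3]=[CH:8]1.CC/[CH:6]=[CH:5]/C=O>>CC[C@@H:6]1[C@@H:7]2C[C@@H:8]([CH:3]=[CH:1]2)[C@H:5]1C=O` and the exo path as `C1[CH:7]=[CH:1][CH:3]=[CH:8]1.CC/[CH:6]=[CH:5]/C=O>>CC[C@H:6]1[C@@H:7]2C[C@@H:8]([CH:3]=[CH:1]2)[C@@H:5]1C=O`. Their products, `CC[C@H:6]1[C@H:5](C=O)[C@@H:8]2[CH:3]=[CH:1][C@H:7]1C2` and `CC[C@@H:6]1[C@@H:5](C=O)[C@@H:8]2[CH:3]=[CH:1][C@H:7]1C2`, carry opposite configurations at C6 and C5.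

The forecaster reasoned that the carbonyl carbon on the endo path would lie beneath C1 and C3. It argued that the pi system of the diene would then overlap with the carbonyl pi system and stabilise that transition state. The ethyl group on C6 should point outward on the endo path, and it should be forced under the diene on the exo path. There it would press against the hydrogens on C1 and C3 and, the forecaster mistakenly thought, against the methylene bridge, though a group under the diene points away from that bridge; the forecaster judged that this crowding would add a cost to the exo path. The forecaster expected that the endo path would have the lower barrier. The level is ωB97M-V/def2-TZVP//B3LYP-D3(BJ)/def2-SVP in the gas phase and the energies are given in electronic energy, unless something else is named; a barrier is counted from the separated molecules. The blind forecast that the endo path would have the lower barrier does not hold: the barrier in electronic energy above the separated molecules at ωB97M-V/def2-TZVP//B3LYP-D3(BJ)/def2-SVP in the gas phase on the exo path, 15.0 kcal/mol, and that on the endo path, 15.3 kcal/mol, are about the same.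

As for the computed gap, the barrier in electronic energy above the separated molecules at ωB97M-V/def2-TZVP//B3LYP-D3(BJ)/def2-SVP in the gas phase of the endo path and that of the exo path lie 0.3 kcal/mol apart, which counts as about the same. The exo path and the endo path lie too close to name a winner.

The two transition states can now be compared one question at a time. For the progress of the bonds, bond orders are Wiberg bond orders in the IAO basis and charges are IAO charges, at B3LYP-D3(BJ)/def2-SVP. Where does each transition state stand on the way from the separated molecules to the product? The transition state is early in both paths. The same four carbons, C7, C8, C6 and C5, receive the new bonds on each path. Here the two paths are about the same in the mean share of their change in bond order that the two forming bonds have made, the charge on C7, the charge on C8, the charge on C6 and the charge on C5, all at the transition state. The next question is how evenly the two new bonds form. The synchronicity at the exo transition state, 0.75, is larger than that at the endo transition state, 0.65. Which of the two new bonds has come further at each saddle point? C7-C6 is further along than C8-C5 at the exo transition state, and at the endo transition state, C8-C5 is less advanced than C7-C6.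

The products come next. Each path closes the same skeleton: a six-membered ring bridged by the methylene carbon, with the remaining double bond between C1 and C3, the ethyl group on C6 and the aldehyde group on C5. In the calculation, the reaction energy in electronic energy between the separate, relaxed molecules of the two sides at ωB97M-V/def2-TZVP//B3LYP-D3(BJ)/def2-SVP in the gas phase on the exo path, -26.6 kcal/mol, and that on the endo path, -26.0 kcal/mol, are about the same. The barriers can also be taken from the method that supplied the geometries. Computed with that method, the barrier in electronic energy above the separated molecules at B3LYP-D3(BJ)/def2-SVP in the gas phase on the exo path, 8.9 kcal/mol, and that on the endo path, 9.7 kcal/mol, are about the same.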